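Look at the two molecules before anything else. In `C=C[C:2](C(=O)OC)=[N+:6]=[N-:4]` the carbon C2 carries a vinyl group, a methyl ester group and the diazo unit, which runs from C2 through N6 out to the terminal N4. In `FC(F)(F)[C:1]#[CH:7]` the triple bond joins C1, which bears the trifluoromethyl group, to C7, which bears only a hydrogen. Which bonds must be made? C2-C7 forms and N4-C1 forms, and that gives `C=C[C@@:2]1(C(=O)OC)[N:6]=[N:4][C:1](C(F)(F)F)=[CH:7]1`. At the transition state the reacting atoms form a ring of five atoms, and the path treated is the one with the ester carbonyl group s-trans to the reacting C2-N6 double bond.

How high would you put the climb from the drawings alone? The forecaster reasoned that the ester and vinyl groups spread the charge of the diazo unit and should make it somewhat less reactive than a simple diazo compound. It reasoned that the trifluoromethyl group pulls electron density out of the triple bond, and that this should make C7 the more electrophilic end. An ordinary barrier for an addition of this type was therefore expected. For the energy released, the forecaster argued that trading one pi bond of the alkyne and the cumulated diazo unit for two sigma bonds and a ring should pay well.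

Now you need a convention: the level is ωB97M-V/def2-TZVP//B3LYP-D3(BJ)/def2-SVP in the gas phase and the energies are given in electronic energy, unless something else is named; a barrier is counted from the separated molecules. For this saddle point the calculation finds a barrier of 15.7 kcal/mol in electronic energy above the separated molecules at ωB97M-V/def2-TZVP//B3LYP-D3(BJ)/def2-SVP in the gas phase. On the height of the climb, the blind forecast of 17.0 kcal/mol for the barrier in electronic energy above the separated molecules at ωB97M-V/def2-TZVP//B3LYP-D3(BJ)/def2-SVP in the gas phase was 1.3 kcal/mol too high, which counts as a hit. The blind forecast of -38.0 kcal/mol for the reaction energy in electronic energy between the separate, relaxed molecules of the two sides at ωB97M-V/def2-TZVP//B3LYP-D3(BJ)/def2-SVP in the gas phase was 8.3 kcal/mol too high.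

Is that the only number you can call the barrier? You can walk through the kinds of energy one after another. Zero-point energy is the vibrational energy that a molecule keeps even in its lowest vibrational state. On adding it, going from electronic energy to electronic energy with zero-point energy at B3LYP-D3(BJ)/def2-SVP in the gas phase moves the barrier, counted from the separated molecules, by 0.6 kcal/mol, which counts as about the same. One rung on, going from electronic energy to enthalpy at B3LYP-D3(BJ)/def2-SVP in the gas phase moves the barrier, counted from the separated molecules, by 0.3 kcal/mol, which counts as about the same. What does free energy do? Here going from electronic energy to free energy (harmonic, 1 atm) at B3LYP-D3(BJ)/def2-SVP in the gas phase raises the barrier, counted from the separated molecules, by 12.4 kcal/mol. The same saddle point then stands at a barrier of 28.1 kcal/mol in free energy (harmonic, 1 atm) above the separated molecules at ωB97M-V/def2-TZVP//B3LYP-D3(BJ)/def2-SVP in the gas phase. Treat the low modes differently and you read a barrier of 29.3 kcal/mol in free energy (low modes after Grimme, 1 atm) above the separated molecules at ωB97M-V/def2-TZVP//B3LYP-D3(BJ)/def2-SVP in the gas phase. Change the standard state as well and you arrive at a barrier of 27.5 kcal/mol in free energy (low modes after Grimme, 1 M) above the separated molecules at ωB97M-V/def2-TZVP//B3LYP-D3(BJ)/def2-SVP in the gas phase.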